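`C[C:8]1(C)[O:3][CH:2]=[C:7]1c1ccc(Cl)cc1>>C[C:8](C)=[C:7](c1ccc(Cl)cc1)[CH:2]=[O:3]`

`CCC(=O)[C:7]1=[CH:2][O:3][C:8]1(C)C>>CCC(=O)[C:7]([CH:2]=[O:3])=[C:8](C)C`

Each of the two reactions drawn here, read from left to right, is a four-electron ring opening of a 2H-oxete.

Both reactions start from a four-membered ring of the same kind: the oxygen O3, the carbon C2 with its one hydrogen, the carbon C7, and C8, which carries two methyl groups. C2 and C7 share the double bond of the ring. In both reactions O3-C8 breaks, and no new bond forms between atoms that were unconnected. As the ring opens, O3-C2 rises to a double bond, C7-C8 rises to a double bond, and C2-C7 drops to a single bond.

The one group that differs stands on C7. In the 4-chlorophenyl member, C7 is bonded to a benzene ring with a chlorine para to that link. In the propanoyl member, C7 is bonded to the carbonyl carbon of a propanoyl group. C7 keeps the same neighbours throughout, and it is bonded directly to C8, one end of the bond that breaks. Each product is an open chain in which C2 is an aldehyde carbon on C7, and C7 is doubly bonded to C8 with its two methyl groups. The product of the propanoyl member also holds a ketone on C7.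

At 1.0 kcal/mol or less a gap counts as too close to call; both members' barriers are counted from the reactant at its lowest located minimum; the numbers compared are barriers at B3LYP-D3(BJ)/def2-SVP in the gas phase; both kinds of energy rest on the geometries computed at B3LYP-D3(BJ)/def2-SVP, and the harmonic frequencies are computed there too; a zero-point-corrected energy holds the electronic energy and the zero-point energy of the harmonic vibrations.

The 4-chlorophenyl member's barrier stands at 24.5 kcal/mol and the propanoyl member's at 19.7 kcal/mol in electronic energy; between the two lies a gap of 4.8 kcal/mol, the propanoyl member being the lower.

For the 4-chlorophenyl member the barrier in the zero-point-corrected energy is 22.6 kcal/mol, for the propanoyl member it is 17.9 kcal/mol; between the two lies a gap of 4.7 kcal/mol, the propanoyl member being the lower.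

The change from electronic energy to the zero-point-corrected energy moves the 4-chlorophenyl member's barrier by -1.9 kcal/mol and the propanoyl member's by -1.8 kcal/mol; taken as the propanoyl member's barrier less the 4-chlorophenyl member's, the gap is -4.8 kcal/mol in electronic energy and -4.7 kcal/mol in the zero-point-corrected energy, a move of 0.1 kcal/mol.

Over 368 counted pairs, made of 264 reactions of this class, by size, the median move is 1.8 kcal/mol for a barrier and 0.1 kcal/mol for a gap, and eight gaps of ten move by 0.3 kcal/mol or less; among the 296 pairs with a called gap in electronic energy the order is the same in the zero-point-corrected energy for 291, the other way round for none and too close to call for 5; the count holds this pair too.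

When a further pair of the class is taken up, the gap in electronic energy carries over to the zero-point-corrected energy as it is, within 0.3 kcal/mol in eight cases of ten; the barriers themselves move at least twice as far: 1.8 kcal/mol in the median against 0.1 kcal/mol; what is counted is how the change of the kind of energy carries through a pair, not the error of the harmonic treatment.

This pair's gap moves by 0.1 kcal/mol, within the 0.3 kcal/mol that eight of ten keep; the order of the two holds, with the propanoyl member the lower in electronic energy as in the zero-point-corrected energy.

How often such an estimate holds was counted on some computed cases of the class; for further cases it may hold less often.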